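Groups first, with the formyl member as drawn: `C[S@@:3](=[O:4])[CH2:8][CH2:7]C=O>>C[S:3][OH:4].O=C[CH:7]=[CH2:8]`. S3 carries a methyl group and O4, and it is bonded to the methylene carbon C8. The neighbouring carbon C7 holds H7 and the formyl group. The other member is `CC(=O)N[CH2:7][CH2:8][S@@:3](C)=[O:4]`, with the same sulfinyl end, and here C7 holds H7 and the nitrogen of an acetamido group. The drawing gives the bond changes for both: H7-O4 forms, H7-C7 and C8-S3 break, S3-O4 drops to a single bond, and C7-C8 rises to a double bond. The one change therefore sits directly on a reacting atom, the carbon that gives up H7.

From the structures the forecaster reasoned that the hydrogen would move toward a basic oxygen and leave partial negative character on C7. The forecaster expected the formyl group to spread that charge onto its carbonyl oxygen. It reasoned that the new double bond would also conjugate with that carbonyl. The forecaster assumed that the lone pair of the acetamido nitrogen was largely committed to the acetyl carbonyl. Any donation from that nitrogen should push density into C7 and work against the charge. The forecaster concluded that the formyl member would have the lower barrier, and it guessed a size for the gap.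

Barriers are counted from the reactant at its lowest located minimum; unless something else is named they are given in electronic energy, in the gas phase, at ωB97M-V/def2-TZVP//B3LYP-D3(BJ)/def2-SVP. On which member comes out below, the blind forecast that the formyl member would have the lower barrier holds: the barrier in electronic energy above the reactant at its lowest located minimum at ωB97M-V/def2-TZVP//B3LYP-D3(BJ)/def2-SVP in the gas phase for the acetamido member, 39.9 kcal/mol, is higher than that for the formyl member, 22.2 kcal/mol. As for the size of the gap, the blind forecast of 3.0 kcal/mol for the gap by which the formyl member would lie below the other, both barriers taken in electronic energy above the reactant at its lowest located minimum at ωB97M-V/def2-TZVP//B3LYP-D3(BJ)/def2-SVP in the gas phase, came out 14.7 kcal/mol too small. Stated from one member to the other, the barrier in electronic energy above the reactant at its lowest located minimum at ωB97M-V/def2-TZVP//B3LYP-D3(BJ)/def2-SVP in the gas phase of the acetamido member lies 17.7 kcal/mol above that of the formyl member.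

Now the two transition states, one bond at a time. By bond order is meant the Wiberg bond order in the IAO basis, at B3LYP-D3(BJ)/def2-SVP. The group stands on C7, and the bond to ask about there is H7-C7. The share of its change in bond order that H7-C7 has made at the transition state of the formyl member, 60%, is larger than that at the transition state of the acetamido member, 53%. At the oxygen that receives the hydrogen, the share of its change in bond order that H7-O4 has made at the transition state of the acetamido member, 51%, is smaller than that at the transition state of the formyl member, 57%. Over at the sulfur end, the share of its change in bond order that C8-S3 has made at the transition state of the formyl member, 22%, is smaller than that at the transition state of the acetamido member, 49%.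

Next, each member on its own. For the formyl member, at the transition state of the formyl member, H7-C7 and H7-O4 are about equally far along, and at the transition state of the formyl member, C8-S3 is less advanced than H7-C7. For the acetamido member, at the transition state of the acetamido member, H7-C7 and H7-O4 are about equally far along.

Then the three bonds as a set: the mean share of their change in bond order that the three forming and breaking bonds have made at the transition state of the formyl member, 46%, and that at the transition state of the acetamido member, 51%, are about the same. On how evenly they change, the synchronicity at the transition state of the formyl member, 0.74, is smaller than that at the transition state of the acetamido member, 0.98. For the position along the path, the transition state is central in both members. And where the step ends: the reaction energy in electronic energy between the separate, relaxed molecules of the two sides at ωB97M-V/def2-TZVP//B3LYP-D3(BJ)/def2-SVP in the gas phase for the formyl member, 17.4 kcal/mol, and that for the acetamido member, 17.7 kcal/mol, are about the same. One more comparison, from the method that made the geometries: the barrier in electronic energy above the reactant at its lowest located minimum at B3LYP-D3(BJ)/def2-SVP in the gas phase for the formyl member, 13.7 kcal/mol, is lower than that for the acetamido member, 27.9 kcal/mol.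

Does the progress of C8-S3 at the transition state go along with the barrier here?

In this pair the lower barrier in electronic energy above the reactant at its lowest located minimum at ωB97M-V/def2-TZVP//B3LYP-D3(BJ)/def2-SVP in the gas phase goes with the smaller share of its change in bond order that C8-S3 has made at the transition state.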